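Bonds to make in `Clc1cccc([C:7]#[N+:8][O-:5])c1.C[C:4]1=[CH:2]C1>>C[C@@:4]12C[C@@H:2]1[O:5][N:8]=[C:7]2c1cccc(Cl)c1`: C7-C4 and O5-C2. No bond breaks outright. C7-N8 goes from the triple bond drawn in the nitrile oxide to a double bond in the product. C4-C2, the ring double bond of the cyclopropene, drops to a single bond. O5-N8 is drawn single on both sides of the arrow, so the drawing alone says nothing about it.

Now the partners, one at a time. In the nitrile oxide, C7 carries the aryl ring, and the chlorine stands meta to C7 on that ring. N8 bears a formal plus charge and O5 a formal minus charge, so the reacting part is a linear-drawn chain of three atoms, C7, N8, O5, and the two new bonds go to its two ends. The cyclopropene is a three-membered ring: C4 carries the methyl group, C2 carries one hydrogen, and an unlabelled methylene closes the ring. C4 and C2 are the two alkene carbons.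

Which end goes where? The drawing pairs C7 with the methyl-bearing C4, and O5 with C2, the carbon that bears the hydrogen. Three atoms from one partner and two from the other: at the transition state the reacting atoms form a ring of five atoms, C7, N8, O5, C2 and C4.

Reading the product: C4 now has four carbon neighbours, namely the methyl group, the methylene, C2 and C7. C2 holds the methylene, C4, O5 and its hydrogen. The three-membered ring survives, and it shares the C4-C2 bond with a new five-membered ring of C4, C2, O5, N8 and C7. The formal charges on N8 and O5 are gone, so the product is drawn neutral throughout.

No structure was relaxed in a solvent: each number there rests on single points at the gas-phase geometries and is set against the gas phase; energies are electronic, at B3LYP-D3(BJ)/def2-SVP, the barrier counted from the complex of the two partners; 0.5 kcal/mol or less counts as about the same. The calculation finds a barrier of 14.5 kcal/mol in the gas phase. In acetonitrile the conductor-like model raises the barrier by 0.2 kcal/mol and SMD raises it by 0.5 kcal/mol: both count as about the same as in the gas phase. In toluene the conductor-like model raises the barrier by 0.1 kcal/mol and SMD raises it by 0.8 kcal/mol: the first counts as about the same as in the gas phase. In the conductor-like model the barrier comes out about the same in acetonitrile and in toluene: 0.1 kcal/mol apart. The aryl ring and its chlorine are drawn unchanged on both sides of the arrow. The charges are IAO charges. The labelled atoms are C7, N8 and O5 of the nitrile oxide and C4 and C2 of the cyclopropene ring; at them C7-C4 and O5-C2 form, C7-N8 goes from triple to double as drawn, and C4-C2 drops to a single bond. Signs aside, the labelled atoms bear 0.16 e less charge at the transition state than at the reactant end of the path. In every 100 steps computed alike whose labelled atoms bear over 0.10 e less charge, signs aside, at the transition state, acetonitrile in the conductor-like model lowers the barrier in 31, raises it in 31 and leaves it about the same in 38: this step belongs to the 38 with about the same barrier; in SMD acetonitrile leaves this step's barrier about the same.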